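How far along its path does the saddle point of `COC(OC)[C@H:4]1[O:6][C:9](=O)[C:2]1(C)C>>COC(OC)[CH:4]=[C:2](C)C.O=[C:9]=[O:6]` lie, and how does that compare with other steps of its kind?

Let us start with the bonds that have to change. Two bonds have to break: C2-C9 breaks, and C4-O6 breaks. Two others stay in place and change their order: C2-C4 rises to a double bond, and O6-C9 rises to a double bond. Nothing joins atoms that were apart at the start.

As drawn, from left to right, this step is a loss of carbon dioxide from a beta-lactone ([2+2] cycloreversion to an alkene).

Now let us walk through the structures slowly. The reactant `COC(OC)[C@H:4]1[O:6][C:9](=O)[C:2]1(C)C` holds a four-membered ring. Walk round it and you meet C4, O6, C9 and C2, and then C4 again. All four ring bonds stand on our list of changes, and C2-C9 and C4-O6 share no atom.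

Take the ring atoms one at a time. C9 is the carbonyl carbon: it carries a doubly bonded oxygen outside the ring, and that oxygen stays on C9 throughout. O6 is the ring oxygen, joined by single bonds to C9 and to C4. C2 bears no hydrogen: it carries two methyl groups, and its other two bonds go to C4 and C9. C4 carries one hydrogen and a side-chain carbon, and that carbon bears two methoxy groups. C4 is also the stereocentre of the reactant as drawn. The two methoxy groups therefore sit on the carbon next to C4, and the two methyl groups sit on C2 itself.

Now follow the atoms into the products. One molecule goes in and two come out. C9 departs with O6 and with its carbonyl oxygen, and these three atoms make up carbon dioxide, `O=C=O`. The other product is `COC([CH:4]=[C:2](C)C)OC`, whose alkene joins C4 and C2. C2 keeps its two methyl groups, C4 keeps its hydrogen and its side chain with the two methoxy groups, and the stereocentre at C4 is gone.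

How much of the breaking of C2-C9 and of C4-O6 has happened at the saddle point?

A bond's progress is the share made of its change in Wiberg bond order from end to end of the path; the energies, electronic, in the gas phase, at B3LYP-D3(BJ)/def2-SVP, count from the minimum at the reactant end of the path. 39.8 kcal/mol is the barrier, -15.6 kcal/mol the reaction energy. At the saddle point C2-C9 measures 1.80 Å (bond order 0.52) and C4-O6 measures 2.13 Å (bond order 0.21). The 142 steps of its class, computed alike, have a median of 59% for how far the two breaking bonds have come at the saddle point, and eight of ten lie between 57% and 60%; here it is 60% on the mean: this step lies at the upper edge of that span. These steps split at their median reaction energy, -14.7 kcal/mol: the more downhill half has its saddle points at a median of 59%, the other half at 59%: in this class the two halves do not part clearly; this step is of the more downhill half. From class to class: of the 87 classes computed alike, the third whose median reaction energies are the most downhill (-107.9 kcal/mol to -31.5 kcal/mol) has its classes' saddle points at a median of 27%, the middle third 39%, the third at the uphill end (-9.5 kcal/mol to +39.7 kcal/mol) 51%; this step's class, at -14.7 kcal/mol, is of the middle third; for related steps textbooks know this direction, the more downhill the earlier the saddle point, as the Hammond postulate. In 0 of every 100 steps of this step's class the bond that stands in C2-C9's place is further along at the saddle point than the one in C4-O6's, in 98 the other way round; in 2 the two are level or no call can be made; in this step C4-O6 is the further along.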